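`CC(C)(C1CCCC1)[CH:4]=[O+:9][BH3-:1]`

H1-C4 is the bond to be made and B1-H1 the bond to be broken in `CC(C)(C1CCCC1)[CH:4]=[O+:9][BH3-:1]>>CC(C)(C1CCCC1)[CH2:4][O:9][BH2:1]`. The step drawn here, read from left to right, is a hydride shift from boron to carbon in the Lewis adduct of a borane and a carbonyl compound. On the left stands the adduct of an aldehyde and borane. Its four named atoms form a chain: C4, O9, B1, H1. C4 is the carbonyl carbon; it carries one hydrogen, is double-bonded to O9 and is joined to one further carbon. That neighbouring carbon bears two methyl groups and a cyclopentyl ring of five carbons. O9 is bonded to B1 and carries a formal positive charge. B1 carries a formal negative charge and three hydrogens, one of them H1. On the right stands an alkoxyborane. H1 has passed from B1 to C4, and the new H1-C4 bond makes C4 a methylene carbon with two hydrogens. The B1-H1 bond is lost, and B1 now carries two hydrogens and O9. C4-O9 drops to a single bond. Both formal charges are absent on the right: O9 is neutral, with one single bond to C4 and one to B1, and B1 is neutral, with three bonds. The two levels differ in how the energy is computed, not in the structures: the geometries are those of B3LYP-D3(BJ)/def2-SVP; electronic energies in the gas phase are used throughout; each reaction energy is taken between the reactant and the product, each at its lowest located minimum. The reaction energy of this step is -38.6 kcal/mol at M06-2X/def2-TZVP, -36.5 kcal/mol at ωB97M-V/def2-TZVP: a shift of +2.1 kcal/mol. Within the class, over 253 counted steps, the shift has its median at +2.2 kcal/mol; +1.8 kcal/mol to +2.6 kcal/mol holds eight of ten; this step, one of those counted, lies inside that span. Given a further step of the class, add 2.2 kcal/mol to the value at M06-2X/def2-TZVP, and the result estimates that step's reaction energy at ωB97M-V/def2-TZVP, with a margin of 0.4 kcal/mol, that span's farthest reach from its median; such a margin covers the move from one level to the other and says nothing of the error left at the second. Worked on this step, -38.6 kcal/mol plus 2.2 kcal/mol makes -36.4 kcal/mol; the value computed at ωB97M-V/def2-TZVP is -36.5 kcal/mol; the two values lie 0.1 kcal/mol apart, inside the margin.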